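Which ring bonds of `C[C:8]1=[CH:7][NH:4][C:2]1=O` give way when the ring opens? I start from the drawing. The ring has four atoms: C2, N4, C7 and C8. C2 carries the carbonyl oxygen. N4 carries a hydrogen. C7 and C8 share the double bond, and C8 carries the methyl group. I count four ring bonds, and I see three ways to go.

I take path 3 now. Its reaction is `C[C:8]1=[CH:7][NH:4][C:2]1=O>>[H]/[N:4]=[CH:7]\[C:8](C)=[C:2]=O`. Here N4-C2 breaks, and that is the one bond lost. C2-C8 rises to a double bond. N4-C7 rises to a double bond. C8-C7 drops to a single bond. The ring becomes an open chain.

Path 2 makes the same four bond changes: `C[C:8]1=[CH:7][NH:4][C:2]1=O>>[H]/[N:4]=[CH:7]/[C:8](C)=[C:2]=O`. I compare its product `[H]/[N:4]=[CH:7]/[C:8](C)=[C:2]=O` with `[H]/[N:4]=[CH:7]\[C:8](C)=[C:2]=O`. The atoms are joined alike. The difference lies at the new N4-C7 double bond. In the product of path 3, the hydrogen on N4 stands on the same side as C8. In the product of path 2, it stands on the opposite side.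

Path 1 goes another way: `C[C:8]1=[CH:7][NH:4][C:2]1=O>>C[C:8]#[CH:7].O=[C:2]=[NH:4]`. C2-C8 breaks and N4-C7 breaks. N4-C2 rises to a double bond. C8-C7 rises to a triple bond. I end up with two molecules, `C#CC` and `N=C=O`.

Three questions stay open. How far has each breaking bond gone at its saddle point? How high is each barrier from the shared reactant? Does the side of that hydrogen matter?

I need a yardstick for the bonds: by bond order is meant the Wiberg bond order in the IAO basis, at B3LYP-D3(BJ)/def2-SVP. On all three paths the reacting atoms form a ring of four atoms at the transition state. I go through them in turn.

The optimised structure on path 3 has N4-C2 measuring 2.09 Å at the transition state of path 3. I note the bond order as well: N4-C2 has made 59% of its change in bond order.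

Now path 2. Its saddle point shows N4-C2 measuring 1.89 Å at the transition state of path 2. Again I read the bond order: N4-C2 has made 51% of its change in bond order.

Path 1 has two breaking bonds to watch. Its saddle point shows 1.79 Å for C2-C8 and 2.22 Å for N4-C7 at the transition state of path 1. I take them one at a time: C2-C8 has made 47% of its change in bond order, and N4-C7 has made 77% of its change in bond order.

Now the heights. I fix the convention here: barriers are counted from the minimum at the reactant end of the path; unless something else is named they are given in electronic energy, in the gas phase, at ωB97M-V/def2-TZVP//B3LYP-D3(BJ)/def2-SVP. All three paths share one zero, the reactant. In rising order of the barrier in electronic energy above the minimum at the reactant end of the path at ωB97M-V/def2-TZVP//B3LYP-D3(BJ)/def2-SVP in the gas phase: path 2, 12.8 kcal/mol; path 3, 28.5 kcal/mol; path 1, 54.0 kcal/mol.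

I turn to the pair with the same bond changes. There the side of the hydrogen is the whole difference in the drawings. The calculation finds that the barrier in electronic energy above the minimum at the reactant end of the path at ωB97M-V/def2-TZVP//B3LYP-D3(BJ)/def2-SVP in the gas phase of path 3 lies 15.7 kcal/mol above that of path 2. Path 2 is favoured over path 3, of the paths computed.

Now path 1: the barrier in electronic energy above the minimum at the reactant end of the path at ωB97M-V/def2-TZVP//B3LYP-D3(BJ)/def2-SVP in the gas phase of path 2 lies 41.2 kcal/mol below that of path 1.

What about the ends of the paths? In rising order of the reaction energy in electronic energy between the minima at the two ends of the path at ωB97M-V/def2-TZVP//B3LYP-D3(BJ)/def2-SVP in the gas phase: path 2, -6.0 kcal/mol; path 3, -3.6 kcal/mol; path 1, 4.8 kcal/mol.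

Where does each transition state stand along its own path? The transition state of path 3 is central. The transition state of path 2 is central. The transition state of path 1 is late.

Path 1 leaves one thing to settle: which of its two breaking bonds has gone further? N4-C7 is further along than C2-C8 at the transition state of path 1.

One check on the heights remains. For path 3 I also have a 25.9 kcal/mol barrier in electronic energy above the minimum at the reactant end of the path at B3LYP-D3(BJ)/def2-SVP in the gas phase on path 3. For path 2 I have a 9.6 kcal/mol barrier in electronic energy above the minimum at the reactant end of the path at B3LYP-D3(BJ)/def2-SVP in the gas phase on path 2. For path 1 I have a 52.0 kcal/mol barrier in electronic energy above the minimum at the reactant end of the path at B3LYP-D3(BJ)/def2-SVP in the gas phase on path 1.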